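We read the groups straight off the drawing: `c1coc(/[CH:8]=[CH:9]/[CH:4]=[CH2:3])c1.COC(=O)C[CH:6]=[O:1]>>COC(=O)C[C@@H:6]1[C@@H:8](c2ccco2)[CH:9]=[CH:4][CH2:3][O:1]1`. On the left, a furan ring sits on C8, which starts the chain C8, C9, C4, C3, and the chain stops at a methylene end, C3. C8-C9 and C4-C3 are drawn double, with C9-C4 single between them. The partner is an aldehyde: C6 holds O1 in a double bond, and beside C6 stands a methylene group that carries a methyl ester. On the right, C8-C6 and C3-O1 are new bonds, so a six-membered ring closes, with the furan ring on C8 and the ester chain on the neighbouring C6. C9-C4 rises to a double bond, while C8-C9, C4-C3 and C6-O1 each drop to a single bond.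

As drawn, from left to right, this step is a hetero-Diels-Alder reaction of a diene with a heterodienophile.

The saddle point and the minima on both sides were optimised at B3LYP-D3(BJ)/def2-SVP, in the gas phase. The transition state is exo, and at the saddle point the reacting atoms form a ring of six atoms. Every other level here is a single point on those geometries. What does each of those levels do to the barrier of this one saddle point? How high does the barrier stand at each level? And what is the reaction energy at each?

Unless something else is named, barriers are counted from the separated molecules and given in electronic energy, in the gas phase, at B3LYP-D3(BJ)/def2-SVP.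

Our first single point keeps the basis set of the optimisation and exchanges the functional. In electronic energy in the gas phase, the change from B3LYP-D3(BJ)/def2-SVP to PBE0-D3(BJ)/def2-SVP//B3LYP-D3(BJ)/def2-SVP lowers the barrier, counted from the separated molecules, by 1.8 kcal/mol. The second keeps that new functional and exchanges the basis set as well, and we count its shift from the geometry's own level again. In electronic energy in the gas phase, the change from B3LYP-D3(BJ)/def2-SVP to PBE0-D3(BJ)/def2-TZVP//B3LYP-D3(BJ)/def2-SVP raises the barrier, counted from the separated molecules, by 2.7 kcal/mol.

Now we write the barriers themselves on the board, in that same order of levels, starting with the level of the geometries. The barrier in electronic energy above the separated molecules in the gas phase, always with the saddle point and the minima on both sides as optimised at B3LYP-D3(BJ)/def2-SVP, comes to 17.5 kcal/mol at B3LYP-D3(BJ)/def2-SVP, 15.7 kcal/mol at PBE0-D3(BJ)/def2-SVP and 20.2 kcal/mol at PBE0-D3(BJ)/def2-TZVP.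

That leaves the other end of the path, the relaxed product with its new ring, set against the two separate starting molecules. On the board we write a -22.4 kcal/mol reaction energy at B3LYP-D3(BJ)/def2-SVP in the gas phase, in electronic energy, between the separate, relaxed molecules of the two sides. Beside it stands a -30.7 kcal/mol reaction energy at PBE0-D3(BJ)/def2-SVP//B3LYP-D3(BJ)/def2-SVP in the gas phase, in electronic energy, between the separate, relaxed molecules of the two sides. The last entry is a -24.4 kcal/mol reaction energy at PBE0-D3(BJ)/def2-TZVP//B3LYP-D3(BJ)/def2-SVP in the gas phase, in electronic energy, between the separate, relaxed molecules of the two sides.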